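Which bonds change in the step `COC(=O)[C:5]1=[C:2](COC(C)=O)[CH2:6][N:7]=[N:3][CH2:9]1>>COC(=O)[C:5]([C:2](COC(C)=O)=[CH2:6])=[CH2:9].[N:7]#[N:3]`, and how high is its barrier?

In the reactant `COC(=O)[C:5]1=[C:2](COC(C)=O)[CH2:6][N:7]=[N:3][CH2:9]1`, C5 carries a methyl ester group and C2 carries an acetoxymethyl group, and these two carbons are joined by the ring's carbon-carbon double bond. The step drawn here, read from left to right, is a retro-Diels-Alder loss of dinitrogen from a 3,6-dihydropyridazine to a diene.

The reactant is a six-membered ring of four carbons and two nitrogens. Going round it, C5 is bonded to C2, C2 to C6, C6 to N7, N7 to N3, N3 to C9, and C9 back to C5. N7 and N3 are linked by a double bond, and each nitrogen has one ring methylene as its carbon neighbour: C6 on N7, C9 on N3. C6 and C9 bear two hydrogens each and no other substituent. The acetoxymethyl group joins C2 through its methylene carbon, and the ester group joins C5 through its carbonyl carbon. Both groups are carried through the step unchanged as drawn.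

C6-N7 breaks and C9-N3 breaks, which opens the ring at both nitrogens. The two nitrogens leave as dinitrogen `[N:7]#[N:3]`. N3-N7 rises to a triple bond. The carbon chain that remains is the diene `[CH2:6]=[C:2](COC(C)=O)[C:5](=[CH2:9])C(=O)OC`. C6-C2 rises to a double bond, C5-C9 rises to a double bond, and C2-C5 drops to a single bond. C2 now bears the acetoxymethyl group and the terminal methylene C6, and C5 bears the ester group and the terminal methylene C9.

Electronic energies in the gas phase, barriers from the reactant at its lowest located minimum; both levels on geometries from B3LYP-D3(BJ)/def2-SVP. 9.2 kcal/mol at B3LYP-D3(BJ)/def2-SVP, 7.9 kcal/mol at B3LYP-D3(BJ)/def2-TZVP: this step's barrier moves by -1.3 kcal/mol between the two. In its class, 326 steps computed alike, the same change comes to -1.7 kcal/mol in the median and to between -2.0 kcal/mol and -1.2 kcal/mol in eight of ten: this step lies inside that span. A next step of this class computed alike: its barrier at B3LYP-D3(BJ)/def2-SVP plus the class's median, give or take 0.5 kcal/mol, is what to expect at B3LYP-D3(BJ)/def2-TZVP: it held in eight of ten or more of these steps. For this step too the sum came within the allowance: 7.5 kcal/mol, 0.4 kcal/mol from its barrier at B3LYP-D3(BJ)/def2-TZVP.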